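`CC(C)[O:3][C:7]1(CC(=O)C(F)(F)F)[N:9]=[N:5]1`

Notes to self on this diazirine step. C7 is the busy atom: it carries the isopropoxy oxygen O3, it carries a methylene that leads on to a ketone carbonyl bearing a trifluoromethyl group, and it sits in a three-membered ring with N9 and N5, which are joined by a double bond as drawn: `CC(C)[O:3][C:7]1(CC(=O)C(F)(F)F)[N:9]=[N:5]1>>CC(C)[O:3][C:7]CC(=O)C(F)(F)F.[N:9]#[N:5]`.

As drawn, from left to right, this step is a loss of dinitrogen from a diazirine to a carbene.

Reading the drawing, two bonds have to break, C7-N9 and C7-N5, and nothing new forms to another atom. N9 and N5 leave as dinitrogen, with a triple bond as drawn. C7 stays behind holding O3 and the methylene carbon. The ring looks symmetric around the nitrogens, yet the substituents are all on C7, so the open points are these. How far has each of the two ring bonds stretched at the transition state? Are the two alike? Where does that point lie between reactant and product? What is happening at O3? How high is the climb, and where does the step end?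

Start with the ring at the start of the path, which has C7-N9 at 1.45 Å at the reactant end of the path and C7-N5 at 1.47 Å. The optimised saddle structure has lengths of 1.67 Å for C7-N9 and 2.03 Å for C7-N5 at the transition state.

To put progress on a scale: by bond order is meant the Wiberg bond order in the IAO basis, by charge the IAO charge, at B3LYP-D3(BJ)/def2-SVP. C7-N9 stands at 24% of its change in bond order at the transition state, and C7-N5 stands at 48% of its change in bond order. At the transition state, C7-N9 is less advanced than C7-N5. The motion across the barrier carries a single imaginary frequency of 466i cm-1, and of the stretching of the two breaking bonds in the imaginary mode, C7-N5 makes up 59%.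

Next, the position along the path. The two breaking bonds have made 36% of their change in bond order on average at the transition state, and this is an early transition state. The path has a single stage.

The bonds next to the breaking ones are worth noting too: the transition state has N9-N5 with a bond order of 2.27 at the transition state and O3-C7 with a bond order of 1.32.

Now the energy. Unless the sentence names something else, read every energy as electronic energy at B3LYP-D3(BJ)/def2-TZVP on geometries from B3LYP-D3(BJ)/def2-SVP in the gas phase and every barrier as measured from the minimum at the reactant end of the path. The climb comes out as a 21.4 kcal/mol barrier above the minimum at the reactant end of the path, in electronic energy at B3LYP-D3(BJ)/def2-TZVP//B3LYP-D3(BJ)/def2-SVP in the gas phase. The step ends with a -7.9 kcal/mol reaction energy between the minima at the two ends of the path, in electronic energy at B3LYP-D3(BJ)/def2-TZVP//B3LYP-D3(BJ)/def2-SVP in the gas phase. With the geometries unchanged, a better level, ωB97M-V/def2-TZVP, gives this step a barrier of 29.1 kcal/mol.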